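`Cl[C:3]#[N+:8][O-:2].CC[C:7]#[C:9]C(=O)OC`

Student: How high is the barrier for this ring closure, and what number do I get at each level of theory?

Start with the bonds. Two new bonds are needed: C3-C9 forms, and O2-C7 forms. The three-atom partner is `Cl[C:3]#[N+:8][O-:2]`, a chain in which O2 carries the negative formal charge, N8 the positive one, and C3 bears the chlorine. The other partner is `CC[C:7]#[C:9]C(=O)OC`, an alkyne whose C7 carries the ethyl group and whose C9 carries the methyl ester group. Nothing is cut out of either molecule. The product `CC[c:7]1[o:2][n:8][c:3](Cl)[c:9]1C(=O)OC` is a ring of five members, with the chlorine still on C3, the ester on C9 and the ethyl group on C7.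

At the saddle point the reacting atoms form a ring of five atoms: O2, N8, C3, C9 and C7. That saddle point, and the minima on both sides of it, were optimised at B3LYP-D3(BJ)/def2-SVP in the gas phase. Every other level named below is a single point on those geometries.

Two things are open. What does the climb to this saddle point cost at the geometry's own level? And which numbers do the four other levels assign to it?

A convention comes before any energy: unless something else is named, an energy here is an electronic energy at B3LYP-D3(BJ)/def2-SVP in the gas phase, and a barrier is counted from the separated molecules.

For the heights, on the geometries optimised at B3LYP-D3(BJ)/def2-SVP, the saddle point's and those of the minima on both sides, the barrier in electronic energy above the separated molecules in the gas phase comes to 4.4 kcal/mol at B3LYP-D3(BJ)/def2-SVP, 9.4 kcal/mol at B3LYP/6-31G(d), 6.9 kcal/mol at B3LYP-D3(BJ)/def2-TZVP, 8.6 kcal/mol at ωB97M-V/def2-TZVP and 11.7 kcal/mol at ωB97X-D/def2-TZVP.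

Now set each of the other levels against the geometry's own, taking them in that same order. To begin, going from B3LYP-D3(BJ)/def2-SVP to B3LYP/6-31G(d)//B3LYP-D3(BJ)/def2-SVP, in electronic energy in the gas phase, raises the barrier, counted from the separated molecules, by 5.0 kcal/mol. Then, going from B3LYP-D3(BJ)/def2-SVP to B3LYP-D3(BJ)/def2-TZVP//B3LYP-D3(BJ)/def2-SVP, in electronic energy in the gas phase, raises the barrier, counted from the separated molecules, by 2.5 kcal/mol. Next, going from B3LYP-D3(BJ)/def2-SVP to ωB97M-V/def2-TZVP//B3LYP-D3(BJ)/def2-SVP, in electronic energy in the gas phase, raises the barrier, counted from the separated molecules, by 4.2 kcal/mol. Finally, going from B3LYP-D3(BJ)/def2-SVP to ωB97X-D/def2-TZVP//B3LYP-D3(BJ)/def2-SVP, in electronic energy in the gas phase, raises the barrier, counted from the separated molecules, by 7.3 kcal/mol.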